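How far along its path does the saddle point of this step lie, and where does that stand among steps of its class?

Let us start at the reactant end of the path, before any bond has started to change. The reaction as drawn is `[BH3-:5][NH3+:6].Clc1cccc(C[CH:7]=[O:4])c1>>[BH2:5][NH2:6].Clc1cccc(C[CH2:7][OH:4])c1`. As drawn, from left to right, this step is a transfer of two hydrogens from an amine borane to a carbonyl group.

Take the two molecules on the left one at a time. The amine borane `[BH3-:5][NH3+:6]` consists of a boron atom, B5, joined to a nitrogen atom, N6. B5 carries three hydrogens and a formal negative charge, and N6 carries three hydrogens and a formal positive charge. Of these six hydrogens, two take part: H5 on B5 and H6 on N6. The other four stay where they are, two on each atom.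

The second molecule, `[O:4]=[CH:7]Cc1cccc(Cl)c1`, is an aldehyde. Its carbonyl carbon C7 is double-bonded to O4 and also carries a hydrogen of its own and a methylene group. That methylene group links C7 to a benzene ring, and the ring bears a chlorine atom meta to the methylene group. O4 is bonded to C7 alone.

Now read across the arrow. H5 passes from boron to carbon: B5-H5 breaks and the new bond H5-C7 forms. H6 passes from nitrogen to oxygen: H6-N6 breaks and the new bond H6-O4 forms. Two bonds form and two break in the same step, and the two incoming hydrogens end up on the two atoms of the carbonyl group. C7-O4 drops to a single bond.

On the right stand two molecules again. The first is `[BH2:5][NH2:6]`, with B5 and N6 still joined and two hydrogens on each, and the formal charges of the left side are gone as drawn. The second is the alcohol `[OH:4][CH2:7]Cc1cccc(Cl)c1`. In it, C7 carries the former H5, its original hydrogen, the methylene group and O4, and O4 carries the former H6. The methylene group and the chlorine-bearing ring appear on the right just as they do on the left. The four bonds to hydrogen named above are the ones to watch along the path from one end to the other.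

Energies are electronic, at B3LYP-D3(BJ)/def2-SVP in the gas phase, counted from the complex of the two partners; how far a bond has come means the share made of its change in Wiberg bond order between the path's two ends. This step's barrier is 9.1 kcal/mol and its reaction energy -19.0 kcal/mol. The saddle point has H6-O4 at 1.38 Å (bond order 0.28), H5-C7 at 1.38 Å (bond order 0.44), H6-N6 at 1.15 Å (bond order 0.61) and B5-H5 at 1.38 Å (bond order 0.50). There the four forming and breaking bonds have come 39% of their way on the mean; in its class, 97 steps computed alike, the median is 38% and eight of ten lie between 35% and 41%: this step lies inside that span. Cut in two at their median reaction energy, -15.3 kcal/mol, these steps part so: the more downhill half has its saddle points at a median of 38%, the other half at 39%: in this class the two halves do not part clearly; this step is of the more downhill half. Three classes, computed alike and ordered by their median reaction energies, each with that median and, behind it, the median of how far the bonds have come at its saddle points: an epoxidation of an alkene by a peracid (the Prilezhaev reaction), 120 steps: -52.6 kcal/mol, 28%; this step's class, 97 steps: -15.3 kcal/mol, 38%; a loss of dinitrogen from a 2,5-disubstituted tetrazole to a nitrile imine, 74 steps: +20.4 kcal/mol, 68%.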